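Which bonds have to be made and broken in `CC(=O)OC[N+:2]([BH-:9](C)C)=[CH2:4]>>CC(=O)OC[N:2]([B:9](C)C)[CH3:4]`? H9-C4 forms and B9-H9 breaks.

The step drawn here, read from left to right, is a hydride shift from boron to carbon in the Lewis adduct of a borane and an imine. The step starts from the Lewis adduct of the borane and the imine, and the B-N bond stays; the saddle point and the path are computed here for that adduct alone, in the gas phase.

What is the reactant? The reactant `[CH2:4]=[N+:2](COC(C)=O)[BH-:9](C)C` is one molecule with a formal positive charge on N2 and a formal negative charge on B9. N2 has three neighbours: B9, C4 and a methylene carbon that bears the oxygen of an acetate ester. C4 is a methylene end with two hydrogens of its own, double-bonded to N2. B9 carries four groups: two methyl groups, H9 and N2. B9 and C4 are both bonded to N2.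

What does the product look like? In the product `C[B:9](C)[N:2]([CH3:4])COC(C)=O`, H9 has passed from B9 to C4, and C4, with three hydrogens, is a methyl group on N2. C4-N2 drops to a single bond. N2 now has three single bonds, to B9, C4 and the methylene carbon. B9 has three neighbours: two methyl carbons and N2. Neither N2 nor B9 carries a formal charge in the product.

The geometries are those optimised in the gas phase, and a solvent model enters by single-point energies on them; the level is B3LYP-D3(BJ)/def2-SVP throughout, and the kind of energy is electronic; each barrier stands above the reactant at its lowest located minimum. This step's barrier stands at 25.4 kcal/mol in the gas phase and at 28.8 kcal/mol in a conductor-like polarizable continuum model of acetonitrile, a shift of +3.4 kcal/mol with the change of medium.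

In the class as counted, 108 steps, a median shift of +2.7 kcal/mol is found, and a span of +1.9 kcal/mol to +3.3 kcal/mol for eight of ten; this step belongs to those counted and lies above that span.

Turning to a further step of this class, add 2.7 kcal/mol to the value in the gas phase, and the result estimates that step's barrier in the conductor-like model of acetonitrile; the margin on that is 0.8 kcal/mol (so far does the span reach from its median); the margin speaks of the shift alone and leaves open whether the continuum model is right. This step's barrier by the rule is 25.4 kcal/mol plus 2.7 kcal/mol, which is 28.1 kcal/mol, and the calculation in the conductor-like model of acetonitrile has 28.8 kcal/mol; the two lie 0.7 kcal/mol apart, inside the margin; without the 2.7 kcal/mol of the rule the gap is 3.4 kcal/mol; the margin goes by the span's longer side, so a step past the end that lies nearer the median may still be inside it.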